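`C/[N+:8]([CH2-:7])=[CH:6]\C#N.C[CH:3]=[CH2:9]`

What happens to the barrier of this ring closure when the methyl group on C3 gives way to a carbamoyl group? Let us put both reactions on the board, `C/[N+:8]([CH2-:7])=[CH:6]\C#N.C[CH:3]=[CH2:9]>>C[N:8]1[CH2:7][CH2:9][C@H:3](C)[C@@H:6]1C#N` for the methyl member and `C/[N+:8]([CH2-:7])=[CH:6]\C#N.NC(=O)[CH:3]=[CH2:9]>>C[N:8]1[CH2:7][CH2:9][C@@H:3](C(N)=O)[C@H:6]1C#N` for the carbamoyl member. The partner `[CH2-:7]/[N+:8](C)=[CH:6]/C#N` is common to both, and the alkene is the one thing that differs, `[CH2:9]=[CH:3]C` in one reaction and `[CH2:9]=[CH:3]C(N)=O` in the other. Now look at where the change sits. C3 is an alkene carbon, and it carries the varied group directly. In this step C6-C3 forms, C7-C9 forms at the other alkene carbon, and C3-C9 and C6-N8 each drop to a single bond. The group therefore stands on an atom that gains a bond. The products, `C[C@H]1CCN(C)[C@H]1C#N` and `CN1CC[C@@H](C(N)=O)[C@H]1C#N`, are five-membered rings.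

Let us write down what is open. Does the barrier move at all, and in which direction? How far have the new bonds come at each saddle point, and how evenly? Where does each step end? What happens to the charge on the alkene carbons?

We begin with the energies, and our convention for them: barriers are counted from the separated molecules; unless something else is named they are given in electronic energy, in the gas phase, at ωB97M-V/def2-TZVP//B3LYP-D3(BJ)/def2-SVP. In the calculation, going from the methyl member to the carbamoyl member lowers the barrier in electronic energy above the separated molecules at ωB97M-V/def2-TZVP//B3LYP-D3(BJ)/def2-SVP in the gas phase by 8.8 kcal/mol, from 3.1 kcal/mol to -5.7 kcal/mol. Beside it we write a second pair of barriers: the barrier in electronic energy above the separated molecules at B3LYP-D3(BJ)/def2-SVP in the gas phase for the methyl member, -0.3 kcal/mol, is higher than that for the carbamoyl member, -10.4 kcal/mol.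

Now we turn to the transition states, and we fix our terms for them: by bond order is meant the Wiberg bond order in the IAO basis, by charge the IAO charge, at B3LYP-D3(BJ)/def2-SVP. How far have C6-C3 and C7-C9 come? On average the two forming bonds stand at 28% of their change in bond order at the transition state of the methyl member, and on average the two forming bonds stand at 23% of their change in bond order at the transition state of the carbamoyl member. On the position along the path, the transition state is early in both members. How evenly do the two bonds change? Setting the members side by side, the synchronicity at the transition state of the methyl member, 0.89, is larger than that at the transition state of the carbamoyl member, 0.73.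

Where does each step end? For the whole reaction, the reaction energy in electronic energy between the separate, relaxed molecules of the two sides at ωB97M-V/def2-TZVP//B3LYP-D3(BJ)/def2-SVP in the gas phase for the carbamoyl member, -64.7 kcal/mol, is lower than that for the methyl member, -63.6 kcal/mol.

Next we go to the atoms, starting with the one that carries the group: the charge on C3 at the transition state of the carbamoyl member, -0.22 e, is more negative than that at the transition state of the methyl member, -0.13 e. Two of the other reacting carbons come next: the two members are about the same in the charge on C6 and the charge on C7, all at the transition state. At the other alkene carbon, the charge on C9 at the transition state of the carbamoyl member, -0.27 e, is more positive than that at the transition state of the methyl member, -0.32 e.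

Does the barrier go along with the charge on C9 in this pair?

In this pair the lower barrier in electronic energy above the separated molecules at ωB97M-V/def2-TZVP//B3LYP-D3(BJ)/def2-SVP in the gas phase goes with the less negative charge on C9 at the transition state.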